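Groups on the reacting atoms, straight off the drawing: `COc1ccccc1[N+:9]([CH-:6][CH:2]=[CH2:8])=[CH2:1]>>COc1ccccc1[N:9]1[CH:6]=[CH:2][CH2:8][CH2:1]1`. N9 bears a benzene ring with a methoxy group on the ring carbon next to the one attached to nitrogen. N9 is also double-bonded to C1, a methylene end with nothing else on it, and single-bonded to C6. C6 carries one hydrogen and a vinyl group, whose inner carbon is C2 and whose terminal methylene is C8. The formal charges sit on two neighbours, plus on N9 and minus on C6, and the molecule is neutral overall. Read along the chain, the five atoms C1, N9, C6, C2 and C8 form an open row with a methylene carbon at each end. The reaction joins those two ends: C1-C8 forms. With this new bond, N9-C1 drops to a single bond, C2-C8 drops to a single bond, and C6-C2 rises to a double bond. The formal charges are gone from N9 and C6. The product is a five-membered ring with one nitrogen in it, and its one ring double bond lies next to that nitrogen.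

35 reactions that we have computed ourselves make up a card (the numbers of one class's reactions, counted together) of this reaction's class: each is, as drawn, a 1,5-electrocyclisation of a C-vinyl azomethine ylide; these reactions all start from an azomethine ylide with a CH2 end, a vinyl group as the only group on its other carbon and a carbon group other than methyl on nitrogen. The level is ωB97M-V/def2-TZVP//B3LYP-D3(BJ)/def2-SVP in the gas phase, the energies are electronic, and a barrier counts from the minimum at the reactant end of the path. On the card the middle eight tenths of the barriers run from 7.6 kcal/mol to 9.4 kcal/mol, around a median of 8.1 kcal/mol. The card's test on itself: each member is left out in turn and given the median of the others; the mean absolute error is 0.8 kcal/mol, and 89% of the estimates lie within two kcal/mol. For this reaction the estimate, the median of the other members, is 8.1 kcal/mol. The calculation on this reaction itself puts the barrier at 8.8 kcal/mol. Of the card's barriers eight in ten fill a range, and this one lies inside it. At 0.7 kcal/mol too low, the estimate's miss is about as large as the card's mean error of 0.8 kcal/mol. At the saddle point, C1-C8 spans 2.46 Å to 2.52 Å over the card's middle eight tenths, is estimated at 2.49 Å and calculated at 2.49 Å.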